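`C/[C:3](N)=[C:2](\O)[CH:5]=[O:6]`

Note to self, start with the ring of four reacting atoms at the saddle point: C3, C5, O6 and C2, in that order round the ring, and the step drawn through it is `C/[C:3](N)=[C:2](\O)[CH:5]=[O:6]>>C[C@:3]1(N)[C@H:5]2[O:6][C@:2]21O`. The bonds that change in this step: a carbon-carbon bond forms, a carbon-oxygen bond forms, a carbon-carbon double bond becomes a single bond and a carbon-oxygen double bond becomes a single bond; the members of its class, steps that start from one molecule, drawn from a public data set and recomputed here, share this pattern. The sorting looks at the changing bonds and at which of them share an atom, at nothing beyond in the molecule; the members hold up to 9 non-hydrogen atoms.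

The reactant is one open molecule with a chain of four carbons: the methyl carbon, then C3, C2 and C5. C3 carries the methyl group and an amino group, and it is double-bonded to C2. C2 carries a hydroxyl group and a single bond to C5. C5 is an aldehyde carbon, with one hydrogen and a double bond to O6. Neither carbon of the alkene bears a hydrogen. In this step C3-C5 forms and C2-O6 forms. C2-C3 drops to a single bond, and C5-O6 drops to a single bond. What is new in the product is its pair of three-membered rings sharing an edge: a carbon ring of C2, C3 and C5, and an epoxide ring of C2, C5 and O6. C2 now bears the hydroxyl group on that shared edge, C5 its hydrogen, and C3 the methyl and amino groups.

One level throughout, B3LYP-D3(BJ)/def2-SVP, gas phase, geometries and harmonic frequencies included; in this class one molecule passes through the saddle point; each barrier is taken from the minimum at the reactant end of the path. No vibration is ever at rest; what all of them keep at absolute zero is the zero-point energy, and its change enters the barrier. This step's barrier is 94.5 kcal/mol in electronic energy and 93.3 kcal/mol with zero-point energy: a correction of -1.2 kcal/mol. The class is counted over 107 steps: their median correction is -1.6 kcal/mol, and four in five of them fall between -2.5 kcal/mol and -1.0 kcal/mol; the step told here lies inside that range. With only the electronic barrier of a further step in hand: take off 1.6 kcal/mol, keep 0.9 kcal/mol as margin; at least four of five counted steps lay inside. Tried on this step: 94.5 kcal/mol with 1.6 kcal/mol taken off comes to 92.9 kcal/mol; the calculation gives 93.3 kcal/mol: 0.4 kcal/mol off, inside the margin.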